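Two reacting ends on one molecule and two on the other: which bonds can form when `C/C(CC#N)=[S+]\[O-]` meets `C#CC(F)(F)F`, and how high is each barrier?

Let us begin with the drawings and take the reacting atoms in turn. In `C/[C:1](CC#N)=[S+:2]\[O-:9]` the carbon C1 carries a methyl group and a cyanomethyl group, and it is double-bonded to the sulfur S2. S2 bears a formal positive charge and holds the oxygen O9, which bears a formal negative charge. That gives a chain of three atoms, C1, S2 and O9, with a reacting atom at each end. In `FC(F)(F)[C:7]#[CH:3]` the triple bond joins C7 and C3. C7 carries the trifluoromethyl group, and C3 carries a hydrogen.

The pair can therefore meet two ways round. C1 and O9 are the ends that take new bonds, and each alkyne carbon can go to either end. On the path named substituted carbon at carbon, C1-C7 forms and O9-C3 forms, and the product is `C[C@:1]1(CC#N)[S:2][O:9][CH:3]=[C:7]1C(F)(F)F`. On the path named substituted carbon at oxygen, C1-C3 forms and O9-C7 forms, and the product is `C[C@:1]1(CC#N)[CH:3]=[C:7](C(F)(F)F)[O:9][S:2]1`. The names tell you where C7, the alkyne carbon with the trifluoromethyl group, ends up: bonded to carbon or bonded to oxygen. In each path two bonds form, C1-S2 drops to a single bond, and the triple bond between C3 and C7 becomes a double bond. Each product is a ring of five atoms.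

What would one expect from these structures alone? The forecaster reasoned that C1 would be the nucleophilic end of the three-atom chain, with the larger share of the filled frontier orbital. The forecaster reasoned that the trifluoromethyl group would leave the empty frontier orbital largest on C3. The forecaster judged that the best orbital match would join C1 to C3 and O9 to C7. The forecaster argued that a bond from C1 to C7 would set two substituted carbons side by side, and that the slender oxygen would sit better next to the trifluoromethyl group. The forecaster thought that these two arguments would reinforce each other. The forecaster expected that the substituted carbon at oxygen path would have the lower barrier and that a definite gap would part the two.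

What follows is electronic energy at ωB97M-V/def2-TZVP on geometries from B3LYP-D3(BJ)/def2-SVP in the gas phase wherever nothing else is named, with each barrier counted from the separated molecules. On the order of the two barriers, the blind forecast that the substituted carbon at oxygen path would have the lower barrier does not hold: the barrier in electronic energy above the separated molecules at ωB97M-V/def2-TZVP//B3LYP-D3(BJ)/def2-SVP in the gas phase on the substituted carbon at oxygen path, 21.9 kcal/mol, is higher than that on the substituted carbon at carbon path, 19.9 kcal/mol. The blind forecast of 2.5 kcal/mol for the gap by which the substituted carbon at oxygen path would lie below the other, both barriers taken in electronic energy above the separated molecules at ωB97M-V/def2-TZVP//B3LYP-D3(BJ)/def2-SVP in the gas phase, came out 4.5 kcal/mol too large.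

Now follow each path to its transition state. On both paths the reacting atoms form a ring of five atoms. Bond orders are Wiberg bond orders in the IAO basis, at B3LYP-D3(BJ)/def2-SVP. C1-C7 has covered 28% of the way to its product bond order at the transition state of the substituted carbon at carbon path, and O9-C3 has covered 31% of the way to its product bond order. At the transition state of the substituted carbon at carbon path, O9-C3 and C1-C7 are about equally far along. Turning to the other orientation, C1-C3 has covered 33% of the way to its product bond order at the transition state of the substituted carbon at oxygen path, and O9-C7 has covered 27% of the way to its product bond order. The transition state is early in both paths. Set side by side, the two paths are about the same in the mean share of their change in bond order that the two forming bonds have made and the synchronicity, all at the transition state.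

Now the two barriers again. The substituted carbon at carbon path is favoured over the substituted carbon at oxygen path, of the paths computed, and the barrier in electronic energy above the separated molecules at ωB97M-V/def2-TZVP//B3LYP-D3(BJ)/def2-SVP in the gas phase of the substituted carbon at oxygen path lies 2.0 kcal/mol above that of the substituted carbon at carbon path.

A second look at the same two barriers comes from the method that supplied the geometries. The barrier in electronic energy above the separated molecules at B3LYP-D3(BJ)/def2-SVP in the gas phase on the substituted carbon at oxygen path, 12.7 kcal/mol, is higher than that on the substituted carbon at carbon path, 9.3 kcal/mol.

Finally, compare the two ring products with the starting pair. The reaction energy in electronic energy between the separate, relaxed molecules of the two sides at ωB97M-V/def2-TZVP//B3LYP-D3(BJ)/def2-SVP in the gas phase on the substituted carbon at oxygen path, -54.3 kcal/mol, is higher than that on the substituted carbon at carbon path, -57.4 kcal/mol.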